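Start with what sits on the reacting atoms in `CC/[CH:2]=[N+:8](/C)[O-:7].CCO[C:9]#[CH:1]>>CCO[C:9]1=[CH:1][O:7][N:8](C)[C@H:2]1CC`. C2 carries an ethyl group and a hydrogen, and its double bond runs to N8. N8 carries a methyl group and O7, with a formal plus charge on N8 and a formal minus charge on O7. On the other partner C9 carries the ethoxy group, and C1 at the far end of the triple bond carries a hydrogen.

The step drawn here, read from left to right, is a 1,3-dipolar cycloaddition of a nitrone to an alkyne.

Two bonds form, C2-C9 and O7-C1, and a five-membered ring closes through C2, C9, C1, O7 and N8. C2-N8 drops to a single bond and C9-C1 drops to a double bond.

How high should the climb be? The forecaster reasoned that the linear alkyne would have to bend, at some cost to the barrier. The forecaster thought that the ethoxy group would narrow the frontier gap, and that the open end of the alkyne would help. How much energy should come out at the end? The forecaster reasoned that turning the pi bonds into two sigma bonds should release energy, and that the ring with its weak nitrogen-oxygen single bond would give some of it back. The forecaster assumed that the ethoxy group would lose some conjugation as well.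

From here on, unless the sentence names something else, read every energy as electronic energy at ωB97M-V/def2-TZVP on geometries from B3LYP-D3(BJ)/def2-SVP in the gas phase and every barrier as measured from the separated molecules. The calculation finds a 14.8 kcal/mol barrier at ωB97M-V/def2-TZVP//B3LYP-D3(BJ)/def2-SVP in the gas phase, in electronic energy, above the separated molecules. The blind forecast of 15.0 kcal/mol for the barrier in electronic energy above the separated molecules at ωB97M-V/def2-TZVP//B3LYP-D3(BJ)/def2-SVP in the gas phase turned out 0.2 kcal/mol too high, which counts as a hit.

Zero-point energy is the next thing a chemist puts on, and it brings a 15.6 kcal/mol barrier at ωB97M-V/def2-TZVP//B3LYP-D3(BJ)/def2-SVP in the gas phase, in electronic energy with zero-point energy, above the separated molecules. The barrier, counted from the separated molecules, moves by 0.8 kcal/mol when electronic energy with zero-point energy takes the place of electronic energy at B3LYP-D3(BJ)/def2-SVP in the gas phase: the two values count as about the same. Enthalpy gives a 15.2 kcal/mol barrier at ωB97M-V/def2-TZVP//B3LYP-D3(BJ)/def2-SVP in the gas phase, in enthalpy, above the separated molecules. The barrier, counted from the separated molecules, moves by 0.4 kcal/mol when enthalpy takes the place of electronic energy at B3LYP-D3(BJ)/def2-SVP in the gas phase: the two values count as about the same.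

Free energy opens with a 28.0 kcal/mol barrier at ωB97M-V/def2-TZVP//B3LYP-D3(BJ)/def2-SVP in the gas phase, in free energy (harmonic, 1 atm), above the separated molecules. The barrier, counted from the separated molecules, rises by 13.2 kcal/mol when free energy (harmonic, 1 atm) takes the place of electronic energy at B3LYP-D3(BJ)/def2-SVP in the gas phase. With low modes after Grimme the figure is a 28.8 kcal/mol barrier at ωB97M-V/def2-TZVP//B3LYP-D3(BJ)/def2-SVP in the gas phase, in free energy (low modes after Grimme, 1 atm), above the separated molecules.

A standard state is the reference at which a free energy is counted: for dissolved molecules that is a fixed concentration, the molar scale, and for a gas a fixed pressure.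

On the molar scale the computed figure is a 26.2 kcal/mol barrier at ωB97M-V/def2-TZVP//B3LYP-D3(BJ)/def2-SVP in the gas phase, in free energy (harmonic, 1 M), above the separated molecules. The barrier, counted from the separated molecules, rises by 11.4 kcal/mol when free energy (harmonic, 1 M) takes the place of electronic energy at B3LYP-D3(BJ)/def2-SVP in the gas phase. Low modes after Grimme on that scale give a 26.9 kcal/mol barrier at ωB97M-V/def2-TZVP//B3LYP-D3(BJ)/def2-SVP in the gas phase, in free energy (low modes after Grimme, 1 M), above the separated molecules.

Where does the step lead? The path shows a reaction energy of -44.5 kcal/mol at B3LYP-D3(BJ)/def2-SVP in the gas phase, in electronic energy, between the minima at the two ends of the path. The same two minima give a reaction energy of -46.9 kcal/mol at ωB97M-V/def2-TZVP//B3LYP-D3(BJ)/def2-SVP in the gas phase, in electronic energy, between the minima at the two ends of the path. The separated molecules give a reaction energy of -53.5 kcal/mol at ωB97M-V/def2-TZVP//B3LYP-D3(BJ)/def2-SVP in the gas phase, in electronic energy, between the separate, relaxed molecules of the two sides. The blind forecast of -36.0 kcal/mol for the reaction energy in electronic energy between the separate, relaxed molecules of the two sides at ωB97M-V/def2-TZVP//B3LYP-D3(BJ)/def2-SVP in the gas phase turned out 17.5 kcal/mol too high.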